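The bonds to be made and broken can be read from the reaction as drawn, `C[C:4]#[N+:9][C-:3](c1cc(F)cc(F)c1)/[CH:10]=[C:5](/C)[CH3:8]>>C/[CH:4]=[N:9]/[C:3](c1cc(F)cc(F)c1)=[CH:10]\[C:5](C)=[CH2:8]`: H8-C4 forms and H8-C8 breaks. As drawn, from left to right, this step is a [1,6] shift of hydrogen from a methyl group, cis to the dipole on the far carbon of the vinyl group, to the nitrile carbon of a C-vinyl nitrile ylide, giving a 2-azatriene. C8 is a methyl carbon on C5, and C5 also bears a second methyl group and a double bond to C10. C10 carries one hydrogen and is joined to C3. C3 bears a formal negative charge and a phenyl ring with two fluorine atoms, and its neighbour N9 bears a formal positive charge. N9 is triply bonded to C4, which carries a methyl group. H8 therefore crosses from one end of the chain C8, C5, C10, C3, N9, C4 to the other. The drawn bonds along this chain shift as well: C8-C5 rises to a double bond, C10-C3 rises to a double bond, and C5-C10 drops to a single bond. In the product, C4 holds the former H8, a methyl group and a double bond to N9, and no formal charges remain.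

Several questions are open. How far does H8 stand from each carbon at the saddle point? Which of its two bonds has come further? What charges do H8 and the carbon that receives it carry? Where between reactant and product does the saddle point lie, and how high is it?

The calculation locates a saddle point with a single imaginary frequency of 1123i cm-1. The optimised structure has lengths of 1.43 Å for H8-C4 and 1.31 Å for H8-C8 at the transition state. The two ends of the path have an H8-C8 distance of 1.11 Å at the reactant end of the path and an H8-C4 distance of 1.11 Å at the product end of the path. In what follows, the bond orders are of Wiberg's kind, in the IAO basis and the charges are IAO charges, at B3LYP-D3(BJ)/def2-SVP. H8 is held at the saddle point with an H8-C4 bond order of 0.40 at the transition state and an H8-C8 bond order of 0.53. H8-C4 has made 43% of its change in bond order, and H8-C8 has made 44% of its change in bond order. At the transition state, H8-C8 and H8-C4 are about equally far along. The chain between the two carbons has a C8-C5 bond order of 1.25 at the transition state, a C10-C3 bond order of 1.26 and a C5-C10 bond order of 1.53. Next along the chain comes an N9-C3 bond order of 1.34. The saddle point is central, and along the path the bonds change in one stage.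

Turning to the charges, the migrating atom appears as H8 with a charge of 0.13 e at the reactant end of the path and H8 with a charge of 0.13 e at the transition state. The receiving carbon appears as C4 with a charge of -0.01 e at the reactant end of the path and C4 with a charge of 0.05 e at the transition state.

That leaves the height of the saddle point and the end of the step. Here, energies are given in electronic energy at PBE0-D3(BJ)/def2-TZVP//B3LYP-D3(BJ)/def2-SVP in the gas phase and a barrier is counted from the minimum at the reactant end of the path, unless something else is named. The calculation gives a barrier of 10.4 kcal/mol at PBE0-D3(BJ)/def2-TZVP//B3LYP-D3(BJ)/def2-SVP in the gas phase, in electronic energy, above the minimum at the reactant end of the path. On the product side stands a -17.0 kcal/mol reaction energy at PBE0-D3(BJ)/def2-TZVP//B3LYP-D3(BJ)/def2-SVP in the gas phase, in electronic energy, between the minima at the two ends of the path.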